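`COc1ccc(/[CH:8]=[CH:7]/[O:9][CH2:3][C:2]#[CH:5])cc1`

Study notes, drawing only. The para-methoxyphenyl ring sits on C8, and C8 is doubly bonded to C7, with the aryl ring and O9 drawn trans across that double bond. O9 links C7 to the methylene carbon C3, and C3 carries the terminal alkyne C2-C5, where C5 holds one hydrogen. The step as drawn: `COc1ccc(/[CH:8]=[CH:7]/[O:9][CH2:3][C:2]#[CH:5])cc1>>COc1ccc([C@H:8]([CH:5]=[C:2]=[CH2:3])[CH:7]=[O:9])cc1`.

As drawn, from left to right, this step is a propargyl Claisen-type [3,3]-sigmatropic rearrangement to an allene.

On the left stands an ether, with the aryl-bearing alkene on one side of O9 and the propargyl chain on the other. On the right stands an aldehyde, with C7 as its carbonyl carbon. Next to it, C8 is a drawn stereocentre bearing a hydrogen, the aryl ring, C7 and C5. The allene runs C5, C2, C3 and ends in a methylene. The new bond is C8-C5, which joins the aryl-bearing alkene carbon to the alkyne terminus. The bond that is gone is O9-C3. C7-O9 rises to a double bond, and C3-C2 rises to a double bond. C8-C7 drops to a single bond, and C2-C5 drops to a double bond.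

Both levels are run on one set of geometries, from B3LYP-D3(BJ)/def2-SVP; reaction energies are differences between the reactant and the product, each at its lowest located minimum; the energies are electronic, in the gas phase. This step's reaction energy reads -17.1 kcal/mol at M06-2X/def2-TZVP and -20.7 kcal/mol at ωB97M-V/def2-TZVP: the reaction energy shifts by -3.6 kcal/mol. Within the class, over 197 counted steps, the shift has its median at -3.1 kcal/mol; -3.8 kcal/mol to -2.7 kcal/mol holds eight of ten; this step is among those counted and lies inside that span. For a further step of this class, the reaction energy at ωB97M-V/def2-TZVP is estimated as the one at M06-2X/def2-TZVP less 3.1 kcal/mol; 0.7 kcal/mol is the margin, that span's farthest reach from its median; it is the shift's spread that the margin measures: how near either level comes to the true value is another matter. For this step the rule yields -17.1 kcal/mol less 3.1 kcal/mol, that is -20.2 kcal/mol, against -20.7 kcal/mol at ωB97M-V/def2-TZVP, 0.5 kcal/mol away, inside the margin.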